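The bonds to be made and broken are read from `O=C[CH2:5][C@H:8](c1ccco1)[O:2][CH:4]=[O:9]>>O=C/[CH:5]=[CH:8]\c1ccco1.[O:2]=[CH:4][OH:9]`: H5-O9 forms, H5-C5 breaks and C8-O2 breaks. The hydrogen H5 starts on C5, the carbon that carries the aldehyde group, and ends on O9, the carbonyl oxygen of the ester group. C8 carries the furan ring and gives up O2, while C4 keeps its own hydrogen and becomes the carbon of formic acid. Around these changes, the drawn structures show three further ones: C5-C8 rises to a double bond, O2-C4 rises to a double bond, and C4-O9 drops to a single bond. The step drawn here, read from left to right, is an ester pyrolysis (syn elimination of an acid from a carboxylic or carbonic ester).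

At the saddle point the reacting atoms H5, C5, C8, O2, C4 and O9 form a ring of six atoms. Its shape is s-trans: the non-reacting carbonyl group on C5 has its oxygen on the side of its bond to C5 away from the forming double bond C5-C8. This saddle point and the minima on both sides were optimised at B3LYP-D3(BJ)/def2-SVP, and PBE0-D3(BJ)/def2-TZVP and ωB97X-D/6-311+G(d,p) are single points on those structures.

How high does the saddle point stand above the ester? Does the number depend on the level? Here the level is B3LYP-D3(BJ)/def2-SVP in the gas phase, energies are told in electronic energy and a barrier is measured from the reactant at its lowest located minimum, save where something else is named. For the ester, the calculation gives a barrier that comes to 37.0 kcal/mol in electronic energy above the reactant at its lowest located minimum at B3LYP-D3(BJ)/def2-SVP in the gas phase. Next comes a barrier that comes to 38.8 kcal/mol in electronic energy above the reactant at its lowest located minimum at PBE0-D3(BJ)/def2-TZVP//B3LYP-D3(BJ)/def2-SVP in the gas phase. The third level yields a barrier that comes to 42.8 kcal/mol in electronic energy above the reactant at its lowest located minimum at ωB97X-D/6-311+G(d,p)//B3LYP-D3(BJ)/def2-SVP in the gas phase.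

What energy separates the ester from the aldehyde and formic acid once the two products have parted? The first of the three levels puts the step at a reaction energy that comes to 9.5 kcal/mol in electronic energy between the separate, relaxed molecules of the two sides at B3LYP-D3(BJ)/def2-SVP in the gas phase. The second set of single points brings a reaction energy that comes to 10.3 kcal/mol in electronic energy between the separate, relaxed molecules of the two sides at PBE0-D3(BJ)/def2-TZVP//B3LYP-D3(BJ)/def2-SVP in the gas phase. The third set brings a reaction energy that comes to 10.9 kcal/mol in electronic energy between the separate, relaxed molecules of the two sides at ωB97X-D/6-311+G(d,p)//B3LYP-D3(BJ)/def2-SVP in the gas phase.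

How large is the difference in the barrier between the level of the geometry and each of the others? Taking the levels in the same order, going from B3LYP-D3(BJ)/def2-SVP to PBE0-D3(BJ)/def2-TZVP//B3LYP-D3(BJ)/def2-SVP, in electronic energy in the gas phase, raises the barrier, counted from the reactant at its lowest located minimum, by 1.8 kcal/mol. For the remaining level, going from B3LYP-D3(BJ)/def2-SVP to ωB97X-D/6-311+G(d,p)//B3LYP-D3(BJ)/def2-SVP, in electronic energy in the gas phase, raises the barrier, counted from the reactant at its lowest located minimum, by 5.8 kcal/mol.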